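At the reactant end of the path, before any bond has started to change, a synthetic chemist has one molecule on the page, and the reaction as drawn is `C1CC([N+:9]([CH-:3][CH:5]=[CH2:6])=[CH2:7])C1>>C1CC([N:9]2[CH:3]=[CH:5][CH2:6][CH2:7]2)C1`. The step drawn here, read from left to right, is a 1,5-electrocyclisation of a C-vinyl azomethine ylide.

Start with the nitrogen of the reactant, `[CH2:6]=[CH:5][CH-:3][N+:9](=[CH2:7])C1CCC1`. N9 carries the formal positive charge and has three neighbours: C7, joined by a double bond; C3, joined by a single bond; and a ring carbon of a cyclobutyl group. C7 is a methylene end with two hydrogens and no substituent. C3 carries the formal negative charge and one hydrogen. It is bonded to C5, which also has one hydrogen. C5 has a double bond to C6, the methylene end of the vinyl group. Reading along the chain, the atoms run C7, N9, C3, C5, C6, so both ends of this chain are methylene carbons. The cyclobutyl group on N9 is the one substituent anywhere on that chain.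

Now the product, `[CH:5]1=[CH:3][N:9](C2CCC2)[CH2:7][CH2:6]1`. C7-C6 forms, and this new bond closes a ring of five atoms: N9, C3, C5, C6 and C7. Nothing breaks outright on the drawing. C3-C5 rises to a double bond. N9-C7 drops to a single bond. C5-C6 drops to a single bond.

A walk around the atoms makes the bookkeeping plain. C7 starts with a double bond to N9 and ends with single bonds to N9 and C6. C6 starts with a double bond to C5 and ends with single bonds to C5 and C7. C5 and C3 end as the two alkene carbons of the new ring, each with its one hydrogen, while C6 and C7 end as two methylene groups. N9 ends neutral, with three single bonds: to C3, to C7 and to the cyclobutyl ring. C3 ends neutral as well, so the product carries no formal charges. The four-membered ring on N9 is drawn alike on both sides of the arrow.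

Energies are electronic, at B3LYP-D3(BJ)/def2-SVP in the gas phase, counted from the minimum at the reactant end of the path; how far a bond has come means the share made of its change in Wiberg bond order between the path's two ends. 10.5 kcal/mol up to the saddle point, -36.9 kcal/mol from end to end of the path. The saddle point has C7-C6 at 2.46 Å (bond order 0.45). The forming bond has come 32% of its way at the saddle point; the 95 steps of its class computed alike show a median of 31%, eight of ten between 30% and 33%: this step lies at the upper edge of that span, within a point of its end. Up to a reaction energy of -40.9 kcal/mol, their median, these steps make up the more downhill half, with saddle points at a median of 31%; the other half at 32%: within a point of each other: in this class the two halves do not part; this step is of the less downhill half. Three classes computed alike, in the order of their median reaction energies, each with that median and with the median of how far the bonds have come at its saddle points: this step's own class, 95 steps: -40.9 kcal/mol, 31%; 151 steps of the kind a transfer of two hydrogens from an amine borane to a carbonyl group: -16.4 kcal/mol, 38%; 47 steps of the kind a [3,3]-sigmatropic shift of an allylic azide (Winstein rearrangement): +3.7 kcal/mol, 53%. In this step's class the bonds have come within 2 points of the class's median in eight of ten or more of the steps: so much to allow for on a next step of the class.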